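I look at the drawing before anything else. The methoxy member is `CO/[CH:2]=[CH:1]\[CH:5]=[CH2:3].N#C/[CH:9]=[CH:4]/Cl>>CO[C@@H:2]1[CH:1]=[CH:5][CH2:3][C@H:4](Cl)[C@H:9]1C#N`. The diene chain runs C2, C1, C5, C3. C3 is a bare methylene end. C2 carries the methoxy group. The dienophile `N#C/[CH:9]=[CH:4]/Cl` has two alkene carbons, C9 and C4. C9 carries a cyano group, and C4 carries a chlorine.

Which bonds must change? C3-C4 forms. C2-C9 forms. That closes a ring of six atoms: C1, C2, C9, C4, C3, C5. C5-C1 rises to a double bond. C3-C5 drops to a single bond, and so do C1-C2 and C4-C9. I commit to that map for all four members, and the labels stay the same throughout.

Only the group on C2 changes. The diene `C=C/C=C\OC(C)=O` has an acetoxy group there. The diene `C=C/C=C\C#N` has a cyano group there. The diene `C=C/C=C\Cl` has a chlorine there. This group sits directly on a carbon that takes a new bond. The partner in that new bond is C9, with its own cyano group. So the varied group and the cyano group of the dienophile end up on adjacent ring carbons.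

Now I sort the members by the atom attached to C2. In the methoxy and acetoxy members that atom is an oxygen. The methoxy oxygen then carries a methyl carbon, and the acetoxy oxygen carries a carbonyl carbon. In the cyano member the attached atom is a carbon. In the chloro member it is a chlorine. The products make the contrast plain. The product `N#C[C@H:9]1[C@H:2](C#N)[CH:1]=[CH:5][CH2:3][C@@H:4]1Cl` has two cyano groups on adjacent ring carbons. The product `N#C[C@H:9]1[C@H:4](Cl)[CH2:3][CH:5]=[CH:1][C@@H:2]1Cl` has two chlorines, on C2 and C4, with C9 between them.

What would one expect from the drawings alone? The forecaster reasoned that the cyano group made the dienophile electron-poor. The forecaster expected that the barrier would fall as the diene became a better donor, and that it would rise as the diene became electron-poor itself. It judged that the methoxy group would be the strongest donor of the set, and it expected the lowest barrier there. The forecaster argued that the acetoxy group would donate through its oxygen too, but that the ester carbonyl would drain some of that donation. That member should come second. The forecaster thought that chlorine would offer only weak lone-pair donation against an inductive pull, so the chloro member should come third. The forecaster reasoned that the cyano group on the diene would be purely withdrawing, and it expected the poorest orbital match and the highest barrier for the cyano member.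

Now the energies. I fix the convention: what follows is electronic energy at ωB97M-V/def2-TZVP on geometries from B3LYP-D3(BJ)/def2-SVP in the gas phase wherever nothing else is named, with each barrier counted from the separated molecules. As to the ranking of the four barriers, the blind forecast that the barriers would rise in the order the methoxy member, the acetoxy member, the chloro member and the cyano member does not hold: in rising order of the barrier in electronic energy above the separated molecules at ωB97M-V/def2-TZVP//B3LYP-D3(BJ)/def2-SVP in the gas phase: the methoxy member, 20.9 kcal/mol, and the acetoxy member, 21.2 kcal/mol, about the same; the cyano member, 24.8 kcal/mol; the chloro member, 26.3 kcal/mol. Across the series the calculation gives a range of 5.4 kcal/mol between the lowest and the highest value of the barrier in electronic energy above the separated molecules at ωB97M-V/def2-TZVP//B3LYP-D3(BJ)/def2-SVP in the gas phase in the series. Beside it I note a range of 5.6 kcal/mol between the lowest and the highest value of the barrier in electronic energy above the separated molecules at B3LYP-D3(BJ)/def2-SVP in the gas phase in the series.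

Which other quantity changes along with these barriers? I take one at a time. I begin with the reaction energy. In rising order of the reaction energy in electronic energy between the separate, relaxed molecules of the two sides at ωB97M-V/def2-TZVP//B3LYP-D3(BJ)/def2-SVP in the gas phase: the acetoxy member, -47.3 kcal/mol, and the chloro member, -46.4 kcal/mol, about the same; the methoxy member, -44.9 kcal/mol; the cyano member, -41.5 kcal/mol. Does the reaction energy go along with the barrier here? Among the four members, in two of the four pairs that differ in both, the lower barrier in electronic energy above the separated molecules at ωB97M-V/def2-TZVP//B3LYP-D3(BJ)/def2-SVP in the gas phase goes with the lower reaction energy between the separate, relaxed molecules of the two sides, in the other two with the higher: the two do not go one way together; in one further pair the barrier differs though the reaction energy does not.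

Now the lengths at the transition state. In rising order of the length of C3-C4 at the transition state: the cyano member, 2.11 Å, and the methoxy member, 2.11 Å, about the same; the acetoxy member, 2.16 Å, and the chloro member, 2.17 Å, about the same. In rising order of the length of C2-C9 at the transition state: the acetoxy member, 2.32 Å, and the chloro member, 2.33 Å, about the same; the cyano member, 2.39 Å, and the methoxy member, 2.42 Å, about the same. Does the C2-C9 distance at the transition state go along with the barrier? Among the four members, in two of the three pairs that differ in both, the lower barrier in electronic energy above the separated molecules at ωB97M-V/def2-TZVP//B3LYP-D3(BJ)/def2-SVP in the gas phase goes with the longer C2-C9 distance at the transition state, in the other one with the shorter: the two do not go one way together; in two further pairs the barrier differs though that distance does not.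

Next I ask how far the two new bonds have come. By bond order is meant the Wiberg bond order in the IAO basis, by charge the IAO charge, at B3LYP-D3(BJ)/def2-SVP. I start with the two members that have oxygen on C2: on average the two forming bonds stand at 37% of their change in bond order at the transition state of the methoxy member, and on average the two forming bonds stand at 37% of their change in bond order at the transition state of the acetoxy member. Then come the cyano and chloro members: on average the two forming bonds stand at 37% of their change in bond order at the transition state of the cyano member, and on average the two forming bonds stand at 36% of their change in bond order at the transition state of the chloro member. The transition state is early in all four members.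

How evenly do the two new bonds change? I read a synchronicity of 0.75 at the transition state of the methoxy member beside a synchronicity of 0.85 at the transition state of the acetoxy member. The remaining two members show a synchronicity of 0.80 at the transition state of the cyano member and a synchronicity of 0.88 at the transition state of the chloro member.

Now the charges, starting at C9, the carbon that meets C2. The calculation places a charge of -0.24 e on C9 at the transition state of the methoxy member and a charge of -0.21 e on C9 at the transition state of the acetoxy member. It also places a charge of -0.18 e on C9 at the transition state of the cyano member and a charge of -0.20 e on C9 at the transition state of the chloro member.

I turn to C2 itself, the carbon that bears the varied group. In rising order of the charge on C2 at the transition state: the cyano member, -0.16 e; the chloro member, -0.12 e; the acetoxy member, 0.08 e; the methoxy member, 0.11 e. Does the charge on C2 at the transition state go along with the barrier? Among the four members, in four of the five pairs that differ in both, the lower barrier in electronic energy above the separated molecules at ωB97M-V/def2-TZVP//B3LYP-D3(BJ)/def2-SVP in the gas phase goes with the more positive charge on C2 at the transition state, in the other one with the more negative.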